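In `[CH3:4][OH:1].C1COC([CH:9]=[O:7])O1>>[CH2:4]=[O:1].C1COC([CH2:9][OH:7])O1`, two bonds have to form, H4-C9 and H1-O7, and two have to break, H4-C4 and O1-H1. C4-O1 rises to a double bond and C9-O7 drops to a single bond. The hydrogen H1 starts on O1 and ends on O7, and H4 starts on C4 and ends on C9. The ring of `O=CC1OCCO1` has five members, two of them oxygen, and carries the carbonyl group on the carbon between those two oxygens. It is drawn alike on both sides.

The step drawn here, read from left to right, is an uncatalysed transfer of two hydrogens from an alcohol to a carbonyl group.

How high is the saddle point of this step? What becomes of that height as bare electronic energy gives way to other kinds of energy? How much hangs on the treatment of low modes and on the standard state?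

Energies are given in electronic energy at ωB97M-V/def2-TZVP//B3LYP-D3(BJ)/def2-SVP in the gas phase, unless something else is named, and a barrier is counted from the separated molecules. The calculation finds a 28.2 kcal/mol barrier in electronic energy above the separated molecules at ωB97M-V/def2-TZVP//B3LYP-D3(BJ)/def2-SVP in the gas phase. Zero-point energy is the energy of vibration that every molecule keeps at absolute zero. With that term included, the saddle point stands at a 26.0 kcal/mol barrier in electronic energy with zero-point energy above the separated molecules at ωB97M-V/def2-TZVP//B3LYP-D3(BJ)/def2-SVP in the gas phase. Enthalpy is the next kind of energy, and here the saddle point has a 24.9 kcal/mol barrier in enthalpy above the separated molecules at ωB97M-V/def2-TZVP//B3LYP-D3(BJ)/def2-SVP in the gas phase.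

Free energy comes in four versions here, two treatments of the low modes and two standard states. The harmonic treatment gives a 37.7 kcal/mol barrier in free energy (harmonic, 1 atm) above the separated molecules at ωB97M-V/def2-TZVP//B3LYP-D3(BJ)/def2-SVP in the gas phase. Going from electronic energy to free energy (harmonic, 1 atm) at B3LYP-D3(BJ)/def2-SVP in the gas phase raises the barrier, counted from the separated molecules, by 9.5 kcal/mol. The other standard state gives a 35.8 kcal/mol barrier in free energy (harmonic, 1 M) above the separated molecules at ωB97M-V/def2-TZVP//B3LYP-D3(BJ)/def2-SVP in the gas phase. The other treatment of the low modes brings a 38.1 kcal/mol barrier in free energy (low modes after Grimme, 1 atm) above the separated molecules at ωB97M-V/def2-TZVP//B3LYP-D3(BJ)/def2-SVP in the gas phase. At the other standard state, the same treatment brings a 36.2 kcal/mol barrier in free energy (low modes after Grimme, 1 M) above the separated molecules at ωB97M-V/def2-TZVP//B3LYP-D3(BJ)/def2-SVP in the gas phase.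

Where does the step lead? Beyond the saddle point stand `C=O` and `OCC1OCCO1`. The path has a reaction energy in electronic energy between the minima at the two ends of the path at B3LYP-D3(BJ)/def2-SVP in the gas phase that comes to 3.6 kcal/mol. The path also has a reaction energy in electronic energy between the minima at the two ends of the path at ωB97M-V/def2-TZVP//B3LYP-D3(BJ)/def2-SVP in the gas phase that comes to 2.2 kcal/mol.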